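`CCOC(=O)[C@H:1]1[CH:3]=[N:4][CH2:2]1>>CCOC(=O)/[CH:1]=[CH:3]\[N:4]=[CH2:2]`

`O=C(C(F)(F)F)[C@H:1]1[CH:3]=[N:4][CH2:2]1>>O=C(C(F)(F)F)/[CH:1]=[CH:3]\[N:4]=[CH2:2]`

Each of the two reactions drawn here, read from left to right, is a four-electron ring opening of a 1-azetine.

The ethoxycarbonyl member and the trifluoroacetyl member share one ring: each reactant holds a four-membered ring of three carbon atoms and one nitrogen atom, with one carbon-nitrogen double bond. Going round it, C1 is joined to C3, C3 is double-bonded to N4, N4 is joined to the methylene carbon C2, and C2 is joined back to C1. In both reactions C1-C2 breaks and the ring opens. No bond forms between atoms that were unbonded in the reactant. In the same step C1-C3 rises to a double bond, N4-C2 rises to a double bond, and C3-N4 drops to a single bond. The one group that is changed sits on C1: an ethoxycarbonyl group, a carbonyl carrying an ethoxy oxygen, in the ethoxycarbonyl member; a trifluoroacetyl group, a carbonyl carrying a trifluoromethyl group, in the trifluoroacetyl member. Its carbonyl carbon is bonded directly to C1, an atom that loses a ring bond. Each product is an open chain: C2 is a methylene end double-bonded to N4, N4 is singly bonded to C3, and C3 is double-bonded to C1, which bears the group. The group and N4 are drawn cis across C1-C3.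

Two barriers that lie 1.0 kcal/mol or less apart count as too close to call; one set of geometries, from B3LYP-D3(BJ)/def2-SVP, serves both levels; the numbers compared are electronic energies in the gas phase; both members' barriers are counted from the reactant at its lowest located minimum. For the ethoxycarbonyl member the barrier at B3LYP-D3(BJ)/def2-SVP is 31.6 kcal/mol, for the trifluoroacetyl member it is 28.6 kcal/mol, a gap of 3.0 kcal/mol with the trifluoroacetyl member as the lower. The ethoxycarbonyl member comes to a barrier of 30.8 kcal/mol at B3LYP-D3(BJ)/def2-TZVP, the trifluoroacetyl member to one of 27.8 kcal/mol, a gap of 3.0 kcal/mol with the trifluoroacetyl member as the lower. The barriers move by -0.8 kcal/mol for the ethoxycarbonyl member and by -0.8 kcal/mol for the trifluoroacetyl member between B3LYP-D3(BJ)/def2-SVP and B3LYP-D3(BJ)/def2-TZVP; the gap, the trifluoroacetyl member's barrier less the ethoxycarbonyl member's, stays at -3.0 kcal/mol: no move, to the tenth. Among 399 counted pairs that 336 reactions of the class form, the sizes of the moves have these medians: 1.3 kcal/mol for a barrier, 0.3 kcal/mol for a gap; for eight of ten gaps the move is 1.0 kcal/mol or less; among the 266 pairs with a called gap at B3LYP-D3(BJ)/def2-SVP the order is the same at B3LYP-D3(BJ)/def2-TZVP for 243, the other way round for none and too close to call for 23; this pair is among those counted. With a further pair of the class in view, the gap at B3LYP-D3(BJ)/def2-SVP stands for the gap at B3LYP-D3(BJ)/def2-TZVP, give or take 1.0 kcal/mol in eight cases of ten; a single barrier is another matter: its median move, 1.3 kcal/mol, is at least twice the gap's, 0.3 kcal/mol; what is counted is how the change of level carries through a pair, not the error of either level. Worked on this pair: a move of 0.0 kcal/mol, within the 1.0 kcal/mol that eight of ten keep; the order of the two holds, with the trifluoroacetyl member the lower at B3LYP-D3(BJ)/def2-SVP as at B3LYP-D3(BJ)/def2-TZVP.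

How often such an estimate holds was counted on some computed cases of the class; for further cases it may hold less often.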